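Exam question: for the reaction `C[N:9]=[N+:5]=[N-:8].C1C[CH:7]=[C:3](C2OCCO2)C1>>C[N:9]1[N:5]=[N:8][C@:3]2(C3OCCO3)CCC[C@H:7]12`, trace the path from the reactant end to the product end, and state where the transition state lies and whether the two new bonds change together or one after the other.

The ring of atoms in which the bonds change has five members: N9, N5 and N8 from the azide, C7 and C3 from the alkene. The azide `C[N:9]=[N+:5]=[N-:8]` is a chain of three nitrogens, N9, N5 and N8; N9 carries the methyl group, N5 bears the formal positive charge and N8 the formal negative charge. The alkene `[CH:7]1=[C:3](C2OCCO2)CCC1` is a five-membered carbon ring with its double bond between C7 and C3. C7 carries one hydrogen. C3 carries no hydrogen; its substituent is a second five-membered ring, with two oxygen atoms, joined through the carbon that stands between those oxygens.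

As drawn, from left to right, this step is a 1,3-dipolar cycloaddition of an azide to an alkene.

Comparing the two sides of the drawing, two bonds form: N9-C7 joins the methyl-bearing nitrogen to the ring carbon with the hydrogen, and N8-C3 joins the terminal nitrogen to the ring carbon with the substituent. C7-C3 drops to a single bond. N9-N5 drops to a single bond. N5-N8 is drawn double on both sides. In the product, N9, N5, N8, C3 and C7 make a five-membered ring that shares C7-C3 with the carbon ring.

Now to the path. Energies are given in electronic energy at B3LYP-D3(BJ)/def2-SVP in the gas phase and a barrier is counted from the complex of the two partners, unless something else is named. Bond orders are Wiberg bond orders in the IAO basis.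

The atoms to look at are N9 and C7, and N8 and C3. 23% into the stretch of the path in which the bonds change, the electronic energy at B3LYP-D3(BJ)/def2-SVP in the gas phase stands at 16.7 kcal/mol above the complex of the two partners; N9-C7 is 2.31 Å long (bond order 0.17), N8-C3 is 2.37 Å long (0.16).

Where does the transition state lie? The transition state lies at 38% of the stretch of the path in which the bonds change. The calculation finds for this saddle point a barrier that comes to 18.7 kcal/mol in electronic energy above the complex of the two partners at B3LYP-D3(BJ)/def2-SVP in the gas phase. The same saddle point carries a barrier that comes to 21.9 kcal/mol in electronic energy above the complex of the two partners at ωB97M-V/def2-TZVP//B3LYP-D3(BJ)/def2-SVP in the gas phase.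

How far have the two forming bonds come there? The two forming bonds have made 32% of their change in bond order at the transition state, on average: by that measure (under 40% early, over 60% late) it is early; where it lies on the way, in per cent of the stretch, is another measure.

Do N9-C7 and N8-C3 change together, or one after the other? Along the path N9-C7 and N8-C3 change together.

And which of N9-C7 and N8-C3 has come further at the transition state? N9-C7 and N8-C3 are about equally far along at the transition state. The path runs in one stage.

Then the bonds to look at are again N9-C7 and N8-C3. 76% into the stretch of the path in which the bonds change, the electronic energy at B3LYP-D3(BJ)/def2-SVP in the gas phase stands at 1.2 kcal/mol above the complex of the two partners; N9-C7 is 1.78 Å long (bond order 0.76), N8-C3 is 1.81 Å long (0.75). At 76% of that stretch the path is not yet at its end: the energy there lies 28.6 kcal/mol above the minimum at the product end of the path. The step has a reaction energy that comes to -27.4 kcal/mol in electronic energy between the minima at the two ends of the path at B3LYP-D3(BJ)/def2-SVP in the gas phase.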